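`CC(C)(C)[N+:2]([B-:9](F)(F)[CH2:1][CH:5]=[CH2:8])=[CH2:6]`

"When somebody quotes the barrier of this step, which number do they mean?"

Let us begin with two bonds, C8-C6 and C1-B9, and with the reaction as drawn: `CC(C)(C)[N+:2]([B-:9](F)(F)[CH2:1][CH:5]=[CH2:8])=[CH2:6]>>CC(C)(C)[N:2]([B:9](F)F)[CH2:6][CH2:8][CH:5]=[CH2:1]`. The new bond C8-C6 forms between the terminal carbon of the allyl group and the imine carbon, and C1-B9 breaks. Along the allyl chain, C8-C5 drops to a single bond and C5-C1 rises to a double bond, while N2-C6 drops to a single bond. As drawn, from left to right, this step is a transfer of the allyl group from boron to the imine carbon within the adduct of an allylborane with an imine, over a ring of six, giving an aminoborane. The atoms B9, C1, C5, C8, C6 and N2 make up the ring, and at the transition state these six lie in a boat.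

One saddle point joins these two structures, yet several correct numbers can be quoted for it. How high does it stand? From which minimum is the height counted? What becomes of that height when the level of theory changes and the geometries stay?

We need a convention before any energy: unless something else is named, barriers are counted from the reactant at its lowest located minimum and given in electronic energy, in the gas phase, at ωB97M-V/def2-TZVP//B3LYP-D3(BJ)/def2-SVP. For this step, the calculation gives a barrier that comes to 18.6 kcal/mol in electronic energy above the reactant at its lowest located minimum at ωB97M-V/def2-TZVP//B3LYP-D3(BJ)/def2-SVP in the gas phase.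

Now the starting point. A path has a reactant end of its own, and the minimum there can serve as a zero too. Counted that way, the step has a barrier that comes to 18.6 kcal/mol in electronic energy above the minimum at the reactant end of the path at ωB97M-V/def2-TZVP//B3LYP-D3(BJ)/def2-SVP in the gas phase.

Next, hold the structures still and change the method, one computed energy beside another. Keeping the structures of the saddle point and of the minima on both sides as B3LYP-D3(BJ)/def2-SVP gave them, the barrier in electronic energy above the reactant at its lowest located minimum in the gas phase is 13.9 kcal/mol at B3LYP-D3(BJ)/def2-SVP, 15.8 kcal/mol at B3LYP/6-31G(d), 16.1 kcal/mol at M06-2X/6-31G(d), 13.6 kcal/mol at PBE0-D3(BJ)/def2-TZVP and 18.6 kcal/mol at ωB97M-V/def2-TZVP.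

Each of these can also be read as a shift, taken one at a time. Set against B3LYP-D3(BJ)/def2-SVP, B3LYP/6-31G(d)//B3LYP-D3(BJ)/def2-SVP raises the barrier, counted from the reactant at its lowest located minimum, by 1.9 kcal/mol; both barriers are in electronic energy in the gas phase. Then comes the second comparison: set against B3LYP-D3(BJ)/def2-SVP, M06-2X/6-31G(d)//B3LYP-D3(BJ)/def2-SVP raises the barrier, counted from the reactant at its lowest located minimum, by 2.2 kcal/mol; both barriers are in electronic energy in the gas phase. The third runs the same way: set against B3LYP-D3(BJ)/def2-SVP, PBE0-D3(BJ)/def2-TZVP//B3LYP-D3(BJ)/def2-SVP moves the barrier, counted from the reactant at its lowest located minimum, by 0.3 kcal/mol: the two values count as about the same; both barriers are in electronic energy in the gas phase.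

Where does the step lead? The path ends at the aminoborane `C=CCCN(B(F)F)C(C)(C)C`. The step has a -21.5 kcal/mol reaction energy in electronic energy between the minima at the two ends of the path at B3LYP-D3(BJ)/def2-SVP in the gas phase. It also has a -21.7 kcal/mol reaction energy in electronic energy between the minima at the two ends of the path at ωB97M-V/def2-TZVP//B3LYP-D3(BJ)/def2-SVP in the gas phase.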